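The forecaster thought of a cycloaddition as soon as it saw the two structures. I follow that line before I look at any number.

I set out the atoms. Partner A is `[CH2:6]=[CH:2][C:9](=[CH2:8])C`, which bears C2, C6, C8 and C9, and partner B is `[CH2:1]=[C:4](Br)C(=O)OC`, which bears C1 and C4. In the drawn structures C6, C2, C9 and C8 make a chain of four carbons, and C9 carries a methyl group. C4 carries a bromine and an ester group. C1 is a plain methylene end. The product is a six-membered ring. So two new bonds are needed: C6-C4 forms and C8-C1 forms. C2-C9 rises to a double bond. C6-C2 drops to a single bond, C9-C8 drops to a single bond, and C4-C1 drops to a single bond. That much is bookkeeping.

Now the forecast. The forecaster reasoned that the bromine and the ester group pull electron density out of the double bond of the two-carbon partner. It reasoned that this would leave C1 as the end that reaches for the other molecule. The forecaster argued that the methyl group on C9 pushes density toward C8. The two new bonds were not expected to be equally made at the saddle point. The forecaster pictured C4 as hemmed in by its two substituents, and it thought that C4 would keep more of its double-bond character. C6-C4 was therefore expected to be the long partial bond. C8-C1 was expected to be the short one, reaching the bare methylene end. On the barrier, the forecaster judged that such a substituted double bond should react with a methyl-bearing four-carbon chain without a prohibitive climb. The forecaster inferred that long bonds and an only partly bent chain would place the saddle point toward the reactant side.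

Now I go to the computed structure. The reacting atoms form a ring of six atoms at the saddle point, endo and with the ester carbonyl group s-cis to the C4-C1 double bond. I check that it is a true saddle point: the optimised structure has a single imaginary frequency of 495i cm-1. The path runs in one stage.

Geometry next. I take the bond at the substituted carbon. The calculation finds a C6-C4 distance of 2.62 Å at the transition state. On that length, the forecast of 2.55 Å for C6-C4 is 0.07 Å shorter than the calculated value and counts as a hit.

Then the bond at the methylene end. Here the saddle point shows a C8-C1 distance of 2.01 Å. The forecast of 2.12 Å for C8-C1 is 0.11 Å longer than the calculated value and counts as a hit.

What does the imaginary mode move? C8-C1 makes up 84% of the stretching of the two forming bonds in the imaginary mode.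

How far have the bonds come? I need a convention: bond orders are Wiberg bond orders in the IAO basis and charges are IAO charges, at B3LYP-D3(BJ)/def2-SVP. With that fixed, C6-C4 has covered 19% of the way to its product bond order at the transition state, and C8-C1 has covered 49% of the way to its product bond order. On average the two forming bonds stand at 34% of their change in bond order. As to where the saddle point sits on the path, the blind forecast that the transition state would be early holds: the saddle point is early.

I also want the flow of charge between the two molecules. In the calculation partner A has given up 0.17 e of charge at the transition state. The orbital gaps are set side by side: the gap from the HOMO of partner B to the LUMO of partner A at B3LYP-D3(BJ)/def2-SVP, 6.5 eV, is larger than the gap from the HOMO of partner A to the LUMO of partner B at B3LYP-D3(BJ)/def2-SVP, 4.7 eV.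

Now the energy. One more convention before any value: barriers are counted from the separated molecules; unless something else is named they are given in electronic energy, in the gas phase, at ωB97M-V/def2-TZVP//B3LYP-D3(BJ)/def2-SVP. I begin with the end of the path. The ring closure comes with a reaction energy of -51.0 kcal/mol in electronic energy between the separate, relaxed molecules of the two sides at ωB97M-V/def2-TZVP//B3LYP-D3(BJ)/def2-SVP in the gas phase. At the level of the geometry I can split the climb into parts: the 17.4 kcal/mol of electronic energy to distort partner A, the 10.8 kcal/mol of electronic energy to distort partner B and the electronic interaction energy of -19.8 kcal/mol between them add up to the barrier of 8.4 kcal/mol in electronic energy above the separated molecules at B3LYP-D3(BJ)/def2-SVP in the gas phase. Last comes the number I was heading for. The computed climb is a barrier of 15.9 kcal/mol in electronic energy above the separated molecules at ωB97M-V/def2-TZVP//B3LYP-D3(BJ)/def2-SVP in the gas phase. For this height, the blind forecast of 17.0 kcal/mol for the barrier in electronic energy above the separated molecules at ωB97M-V/def2-TZVP//B3LYP-D3(BJ)/def2-SVP in the gas phase lies 1.1 kcal/mol over the calculated value and counts as a hit.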